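`O=[C:3]1[CH:6]=[C:1](c2ccccn2)[C@@H:7]1F`

Let us start at the board with the four-membered ring. C3 carries the carbonyl oxygen, C6 bears one hydrogen, C1 bears a pyridine ring, attached through the ring carbon next to its nitrogen, and C7 bears a fluorine and a hydrogen. C7 is the one saturated carbon of the four, and it is bonded to both C1 and the carbonyl carbon C3.

We write the step out: `O=[C:3]1[CH:6]=[C:1](c2ccccn2)[C@@H:7]1F>>O=[C:3]=[CH:6]/[C:1](c1ccccn1)=[CH:7]\F`. Reading across the arrow, C3-C7 breaks, C3-C6 rises to a double bond, C1-C7 rises to a double bond, and C6-C1 drops to a single bond. As drawn, from left to right, this step is an electrocyclic ring opening of a cyclobutenone to a vinylketene.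

How high is the saddle point on this path? When a colleague asks us for the barrier, which number do we hand over? What happens to it as we pass from one kind of energy to the next, and from where do we count?

Energies are given in electronic energy at ωB97M-V/def2-TZVP//B3LYP-D3(BJ)/def2-SVP in the gas phase, unless something else is named, and a barrier is counted from the reactant at its lowest located minimum. For this step, we begin with a 37.5 kcal/mol barrier in electronic energy above the reactant at its lowest located minimum at ωB97M-V/def2-TZVP//B3LYP-D3(BJ)/def2-SVP in the gas phase.

Now we bring in the vibrations at zero point. Going from electronic energy to electronic energy with zero-point energy at B3LYP-D3(BJ)/def2-SVP in the gas phase lowers the barrier, counted from the reactant at its lowest located minimum, by 1.9 kcal/mol. Our working figure becomes a 35.6 kcal/mol barrier in electronic energy with zero-point energy above the reactant at its lowest located minimum at ωB97M-V/def2-TZVP//B3LYP-D3(BJ)/def2-SVP in the gas phase. Moving on, the board carries a 35.7 kcal/mol barrier in enthalpy above the reactant at its lowest located minimum at ωB97M-V/def2-TZVP//B3LYP-D3(BJ)/def2-SVP in the gas phase.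

The free energy of activation is the difference in Gibbs free energy between the saddle point and the starting state, with both enthalpy and entropy terms included. The calculation puts this at a 35.6 kcal/mol barrier in free energy (harmonic, 1 atm) above the reactant at its lowest located minimum at ωB97M-V/def2-TZVP//B3LYP-D3(BJ)/def2-SVP in the gas phase. Next we treat the low modes differently, and our entry is a 35.6 kcal/mol barrier in free energy (low modes after Grimme, 1 atm) above the reactant at its lowest located minimum at ωB97M-V/def2-TZVP//B3LYP-D3(BJ)/def2-SVP in the gas phase. A change of standard state leaves us with a 35.6 kcal/mol barrier in free energy (harmonic, 1 M) above the reactant at its lowest located minimum at ωB97M-V/def2-TZVP//B3LYP-D3(BJ)/def2-SVP in the gas phase and a 35.6 kcal/mol barrier in free energy (low modes after Grimme, 1 M) above the reactant at its lowest located minimum at ωB97M-V/def2-TZVP//B3LYP-D3(BJ)/def2-SVP in the gas phase.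

From where do we count? One molecule enters this step, so we have no two partners to consider. The path has a minimum of its own at its reactant end, and we may take that point as our zero. Counted from there, we write a 37.5 kcal/mol barrier in electronic energy above the minimum at the reactant end of the path at ωB97M-V/def2-TZVP//B3LYP-D3(BJ)/def2-SVP in the gas phase.

Where does the step lead? The step ends with a reaction energy of -0.6 kcal/mol in electronic energy between the minima at the two ends of the path at ωB97M-V/def2-TZVP//B3LYP-D3(BJ)/def2-SVP in the gas phase. We also note a reaction energy of -4.8 kcal/mol in electronic energy between the minima at the two ends of the path at B3LYP-D3(BJ)/def2-SVP in the gas phase.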